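The 2-pyridyl member: `COC(=O)[N-:1][N+:2](C)=[CH2:8].c1ccc([C:9]#[CH:3])nc1>>COC(=O)[N:1]1[N:2](C)[CH2:8][C:9](c2ccccn2)=[CH:3]1`

The 4-fluorophenyl member: `COC(=O)[N-:1][N+:2](C)=[CH2:8].Fc1ccc([C:9]#[CH:3])cc1>>COC(=O)[N:1]1[N:2](C)[CH2:8][C:9](c2ccc(F)cc2)=[CH:3]1`

Each of the two reactions drawn here, read from left to right, is a 1,3-dipolar cycloaddition of an azomethine imine to an alkyne.

Both members start from one and the same azomethine imine, `[CH2:8]=[N+:2](C)[N-:1]C(=O)OC`. Its three reacting atoms are N1, N2 and C8: N1 carries the negative formal charge and a methoxycarbonyl group, N2 carries the positive formal charge and a methyl group, and C8 is a methylene end joined to N2 by a double bond. The partner in each member is a terminal alkyne, with C9 triple-bonded to C3 and a hydrogen on C3. Two bonds form, in both members alike: C8-C9 joins the methylene end to the substituted alkyne carbon, and N1-C3 joins the nitrogen to the terminal alkyne carbon. No bond breaks outright. C8-N2 drops to a single bond and C9-C3 drops to a double bond.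

The one group that changes stands directly on C9, an atom of a new bond. In the 2-pyridyl member the alkyne is `[CH:3]#[C:9]c1ccccn1`: C9 is attached to a pyridine ring at the carbon next to the ring nitrogen. In the 4-fluorophenyl member the alkyne is `[CH:3]#[C:9]c1ccc(F)cc1`: C9 is attached to a benzene ring with a fluorine on the ring carbon opposite the point of attachment. The products, in the same order, are `COC(=O)[N:1]1[CH:3]=[C:9](c2ccccn2)[CH2:8][N:2]1C` and `COC(=O)[N:1]1[CH:3]=[C:9](c2ccc(F)cc2)[CH2:8][N:2]1C`: neutral five-membered rings of N1, N2, C8, C9 and C3, with the changed group still on C9.

A barrier means, for both members, the height above the separated molecules; no lower barrier is named where the two lie within 1.0 kcal/mol; the barriers are given in electronic energy, in the gas phase; no structure is optimised anew for either level: the geometries are those of B3LYP-D3(BJ)/def2-SVP.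

At M06-2X/def2-TZVP the calculation gives 7.1 kcal/mol for the 2-pyridyl member and 8.7 kcal/mol for the 4-fluorophenyl member; the 2-pyridyl member's is the lower by 1.6 kcal/mol.

The 2-pyridyl member's barrier stands at 5.9 kcal/mol and the 4-fluorophenyl member's at 7.4 kcal/mol at ωB97M-V/def2-TZVP; the 2-pyridyl member's is the lower by 1.5 kcal/mol.

Between M06-2X/def2-TZVP and ωB97M-V/def2-TZVP the two barriers move by -1.2 kcal/mol (the 2-pyridyl member) and -1.3 kcal/mol (the 4-fluorophenyl member); with its sign, as the 4-fluorophenyl member's barrier less the 2-pyridyl member's, the gap reads +1.6 kcal/mol and then +1.5 kcal/mol: a move of 0.1 kcal/mol.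

Among 79 counted pairs that 92 reactions of the class form, a gap moves by 0.2 kcal/mol in the median where a barrier moves by 0.9 kcal/mol (sizes alone), and by 0.3 kcal/mol or less in eight pairs of ten; of the 59 pairs whose gap is called at M06-2X/def2-TZVP, the order at ωB97M-V/def2-TZVP is the same in 59, the reverse in none and too close to call in none; this pair is one of those counted.

For a further pair of this class, the gap at ωB97M-V/def2-TZVP is usually found within 0.3 kcal/mol of the gap at M06-2X/def2-TZVP; the barriers themselves move at least twice as far: 0.9 kcal/mol in the median against 0.2 kcal/mol; these numbers leave aside how near either level comes to the truth.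

Worked on this pair: a move of 0.1 kcal/mol, within the allowance of 0.3 kcal/mol; the pair's order holds: the 2-pyridyl member has the lower barrier at M06-2X/def2-TZVP and at ωB97M-V/def2-TZVP.

How often such an estimate holds was counted on some computed cases of the class; for further cases it may hold less often.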